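`CC[C:2]1=[CH:4][CH2:9][S:1](=O)(=O)[C@@H:6]1c1ccccc1`

Start with what sits on the ring. The five-membered ring holds a sulfone sulfur, S1, with its two oxygens, and S1 is bonded to C6 and C9. C6 carries a phenyl group, C2 next to it carries an ethyl group, and C9 is a plain methylene end. C2 and C4 share the ring double bond. The reaction as drawn is `CC[C:2]1=[CH:4][CH2:9][S:1](=O)(=O)[C@@H:6]1c1ccccc1>>CC/[C:2]([CH:4]=[CH2:9])=[CH:6]/c1ccccc1.O=[S:1]=O`.

The step drawn here, read from left to right, is a cheletropic loss of sulfur dioxide from a 3-sulfolene to a diene.

Both carbon-sulfur bonds, C6-S1 and C9-S1, break, and sulfur leaves with its two oxygens. C2-C6 and C9-C4 each rise to a double bond, and C4-C2 drops to a single bond.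

What can the drawing alone say about energy? The forecaster reasoned that the phenyl group would stabilise C6 as its bond to sulfur breaks. That benzylic help should bring the barrier down. The forecaster argued that losing two sigma bonds against one new pi bond would leave the reaction uphill in electronic energy. It also reasoned, mistakenly, that the strong sulfur-oxygen framework would add to that penalty; in fact both sulfur-oxygen bonds are kept in sulfur dioxide. The forecaster concluded that conjugation of the phenyl ring with C2-C6 would trim the penalty.

Now for the energies. The level is ωB97M-V/def2-TZVP//B3LYP-D3(BJ)/def2-SVP in the gas phase and the energies are given in electronic energy, unless something else is named; a barrier is counted from the reactant at its lowest located minimum.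

First comes the height of the climb. The calculation gives a 36.4 kcal/mol barrier in electronic energy above the reactant at its lowest located minimum at ωB97M-V/def2-TZVP//B3LYP-D3(BJ)/def2-SVP in the gas phase. The blind forecast of 30.0 kcal/mol for the barrier in electronic energy above the reactant at its lowest located minimum at ωB97M-V/def2-TZVP//B3LYP-D3(BJ)/def2-SVP in the gas phase came out 6.4 kcal/mol too low.

A count can also begin elsewhere. The path starts at a minimum of its own, and from that point the climb is a 35.9 kcal/mol barrier in electronic energy above the minimum at the reactant end of the path at ωB97M-V/def2-TZVP//B3LYP-D3(BJ)/def2-SVP in the gas phase.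

What does the choice of method do with the same structures? On the geometries optimised at B3LYP-D3(BJ)/def2-SVP, the saddle point's and those of the minima on both sides, the barrier in electronic energy above the reactant at its lowest located minimum in the gas phase comes to 20.7 kcal/mol at B3LYP-D3(BJ)/def2-SVP, 33.6 kcal/mol at M06-2X/def2-TZVP, 28.7 kcal/mol at PBE0-D3(BJ)/def2-SVP, 32.2 kcal/mol at ωB97X-D/6-311+G(d,p) and 36.4 kcal/mol at ωB97M-V/def2-TZVP. Three of these can be set against the level that made the geometries. First, in electronic energy in the gas phase, the change from B3LYP-D3(BJ)/def2-SVP to M06-2X/def2-TZVP//B3LYP-D3(BJ)/def2-SVP raises the barrier, counted from the reactant at its lowest located minimum, by 12.9 kcal/mol. Next, in electronic energy in the gas phase, the change from B3LYP-D3(BJ)/def2-SVP to PBE0-D3(BJ)/def2-SVP//B3LYP-D3(BJ)/def2-SVP raises the barrier, counted from the reactant at its lowest located minimum, by 8.0 kcal/mol. Then, in electronic energy in the gas phase, the change from B3LYP-D3(BJ)/def2-SVP to ωB97X-D/6-311+G(d,p)//B3LYP-D3(BJ)/def2-SVP raises the barrier, counted from the reactant at its lowest located minimum, by 11.6 kcal/mol.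

Where does the step lead? The path has a reaction energy of 16.0 kcal/mol in electronic energy between the minima at the two ends of the path at ωB97M-V/def2-TZVP//B3LYP-D3(BJ)/def2-SVP in the gas phase. It also shows a reaction energy of 2.1 kcal/mol in electronic energy between the minima at the two ends of the path at B3LYP-D3(BJ)/def2-SVP in the gas phase. The step gives a reaction energy of 19.3 kcal/mol in electronic energy between the separate, relaxed molecules of the two sides at ωB97M-V/def2-TZVP//B3LYP-D3(BJ)/def2-SVP in the gas phase. The blind forecast of 10.0 kcal/mol for the reaction energy in electronic energy between the separate, relaxed molecules of the two sides at ωB97M-V/def2-TZVP//B3LYP-D3(BJ)/def2-SVP in the gas phase came out 9.3 kcal/mol too low.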